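Which bonds change in the step `[BH3-:6][NH3+:5].c1ccc([C:3](C2CC2)=[O:7])cc1>>[BH2:6][NH2:5].c1ccc([C@@H:3](C2CC2)[OH:7])cc1`, and how high is its barrier? The step drawn here, read from left to right, is a transfer of two hydrogens from an amine borane to a carbonyl group. At C3 of the ketone `[O:7]=[C:3](c1ccccc1)C1CC1` sit a phenyl ring and a cyclopropyl ring, and C3 is double-bonded to O7. In the amine borane `[BH3-:6][NH3+:5]`, B6 and N5 are joined by a single bond. B6 carries three hydrogens, H6 among them, and a formal negative charge; N5 carries three hydrogens, H5 among them, and a formal positive charge. On the boron side, the B6-H6 bond breaks and the H6-C3 bond forms. On the nitrogen side, the H5-N5 bond breaks and the H5-O7 bond forms. C3-O7 drops to a single bond. The products are `[BH2:6][NH2:5]`, with two hydrogens on each of B6 and N5 and no formal charge, and the alcohol `[OH:7][C@@H:3](c1ccccc1)C1CC1`, in which C3 now bears the former H6 and is a stereocentre, and O7 bears the former H5. In this class two molecules meet at the saddle point; its barriers here are measured from the separated molecules, at B3LYP-D3(BJ)/def2-SVP, gas phase, on that level's own geometries and harmonic frequencies. At absolute zero the vibrations still hold energy, the zero-point energy; its change up to the saddle point corrects the electronic barrier. The electronic barrier of this step, 3.6 kcal/mol, becomes 2.1 kcal/mol with zero-point energy: the correction amounts to -1.5 kcal/mol. Over 39 counted steps of the class: a median correction of -1.1 kcal/mol, -1.5 kcal/mol to -0.5 kcal/mol for four in five; this step's correction lies at the lower end of that range. With only the electronic barrier of a further step in hand: take off 1.1 kcal/mol, keep 0.6 kcal/mol as margin; at least four of five counted steps lay inside. Tried on this step: 3.6 kcal/mol with 1.1 kcal/mol taken off comes to 2.5 kcal/mol; the calculation gives 2.1 kcal/mol: 0.4 kcal/mol off, inside the margin.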